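Start with the groups at the reacting atoms, read off the drawing: `O=c1o[cH:6][cH:7][cH:8][cH:2]1.c1ccc([CH:9]=[CH2:1])nc1>>O=C1O[C@H:6]2[CH:7]=[CH:8][C@@H:2]1[CH2:1][C@H:9]2c1ccccn1`. As drawn, from left to right, this step is a Diels-Alder reaction of a 2-pyrone with an alkene. In the pyrone `O=c1[cH:2][cH:8][cH:7][cH:6]o1` the ring has six atoms, and the ring oxygen and the carbonyl carbon are neighbours. C6 is bonded to that ring oxygen, and C2 is bonded to the carbonyl carbon. C7 and C8 lie between C6 and C2, and each of these four carbons carries one hydrogen. In the alkene `[CH2:1]=[CH:9]c1ccccn1`, C9 carries one hydrogen and a pyridine ring, attached through the ring carbon next to the nitrogen. C1 is a methylene end. The new connections pair the methylene end with the carbon on the carbonyl carbon, and the pyridine-bearing carbon with the carbon on the ring oxygen: C2-C1 forms and C6-C9 forms. On the alkene side, C1-C9 drops to a single bond. In the pyrone, C2-C8 drops to a single bond, C7-C6 drops to a single bond, and C8-C7 rises to a double bond. The product `O=C1O[C@H:6]2[CH:7]=[CH:8][C@@H:2]1[CH2:1][C@H:9]2c1ccccn1` has a new six-membered carbon ring, made up of C2, C8, C7, C6, C9 and C1. C2 now bears C1 as a new neighbour, C6 bears C9, and C1 is a methylene link between C2 and C9. Both barriers count from the separated molecules, at B3LYP-D3(BJ)/def2-SVP in the gas phase, with geometries and harmonic frequencies of that level; in this class two molecules meet at the saddle point. No vibration is ever at rest; what all of them keep at absolute zero is the zero-point energy, and its change enters the barrier. This step's barrier: 14.7 kcal/mol in electronic energy, 16.2 kcal/mol with zero-point energy; the correction is +1.5 kcal/mol. 180 steps counted for the class: a median correction of +1.5 kcal/mol, four in five between +1.3 kcal/mol and +1.7 kcal/mol; this step's correction lies inside that range. The rule to carry over: electronic barrier plus 1.5 kcal/mol gives the barrier with zero-point energy, within 0.2 kcal/mol for at least four in five counted steps. Checked on this step itself: 16.2 kcal/mol from the rule, 16.2 kcal/mol from the calculation, a distance of 0.0 kcal/mol, inside the margin.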